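Start with what the forecaster could see, and what it could not. It had the structures, the bonds that change, the level, the medium and the question; it had no number from the calculation, and for the next few minutes you stand in the same place. Here is the drawing: `C[N:7]=[N+:1]=[N-:6].c1cc([C:2]#[CH:8])co1>>C[n:7]1[n:1][n:6][c:2](-c2ccoc2)[cH:8]1`. As drawn, from left to right, this step is a 1,3-dipolar cycloaddition of an azide to an alkyne. Partner A is `C[N:7]=[N+:1]=[N-:6]`, which bears N1, N6 and N7, and partner B is `[CH:8]#[C:2]c1ccoc1`, which bears C2 and C8.

Read the labels with me. The methyl group stands on N7, N1 is the middle nitrogen, and N6 is the open end of the chain. On the alkyne, C2 carries the furan ring and C8 carries a hydrogen. Two bonds form, N7-C8 and N6-C2, and the product holds a ring of five atoms. So the methyl-bearing nitrogen meets the carbon with the hydrogen, and the open end meets the carbon with the furan ring.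

How high should the climb be, judging from the drawing alone? The forecaster thought that the furan ring would trim the barrier through conjugation with the triple bond. It reasoned that both partners would lose a good deal of pi bonding and that the azide would have to bend strongly before the ring could close. The forecaster concluded that these costs would weigh heavier than the help from the furan ring.

What about the two new bonds? The forecaster mistook N6 for the nucleophilic end of the azide and N7 for the electrophilic end, though in an azide the substituted nitrogen is the nucleophilic end and the terminal nitrogen the electrophilic one. It expected attack of N7 on C8 to be favourable because negative character would be left on C2, where the furyl group could stabilise it. The forecaster therefore expected N7-C8 to be the shorter of the two forming bonds at the transition state. And where on the path should that transition state sit? The forecaster weighed the barrier against a strongly exothermic reaction and concluded that the transition state should be central.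

Now open the calculation. Energies are given in electronic energy at ωB97M-V/def2-TZVP//B3LYP-D3(BJ)/def2-SVP in the gas phase and a barrier is counted from the separated molecules, unless something else is named. Over the whole step, you find a reaction energy that comes to -75.6 kcal/mol between the separate, relaxed molecules of the two sides, in electronic energy at ωB97M-V/def2-TZVP//B3LYP-D3(BJ)/def2-SVP in the gas phase.

How high is the climb? One figure is a barrier that comes to 13.9 kcal/mol above the separated molecules, in electronic energy at B3LYP-D3(BJ)/def2-SVP in the gas phase. The figure to compare is a barrier that comes to 19.4 kcal/mol above the separated molecules, in electronic energy at ωB97M-V/def2-TZVP//B3LYP-D3(BJ)/def2-SVP in the gas phase. The blind forecast of 24.5 kcal/mol for the barrier in electronic energy above the separated molecules at ωB97M-V/def2-TZVP//B3LYP-D3(BJ)/def2-SVP in the gas phase lies 5.1 kcal/mol over the calculated value.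

What does it cost to bring each partner into shape? The electronic distortion energy of partner A at B3LYP-D3(BJ)/def2-SVP in the gas phase, 17.2 kcal/mol, is larger than that of partner B, 8.7 kcal/mol. Against that cost stands an electronic interaction energy of -12.1 kcal/mol between the two distorted partners at the transition state at B3LYP-D3(BJ)/def2-SVP in the gas phase. And the frontier orbitals? The gap from the HOMO of partner A to the LUMO of partner B at B3LYP-D3(BJ)/def2-SVP, 6.5 eV, is larger than the gap from the HOMO of partner B to the LUMO of partner A at B3LYP-D3(BJ)/def2-SVP, 5.6 eV.

Next, look at the two forming bonds, one at a time. The optimised structure has N7-C8 at 2.15 Å at the transition state. The forecast of 2.14 Å for N7-C8 is 0.01 Å shorter than the calculated value and counts as a hit. For the other new bond, the same structure has N6-C2 at 2.26 Å. The forecast of 2.26 Å for N6-C2 is exactly the calculated value and counts as a hit. For scale, the finished ring has N7-C8 at 1.36 Å at the product end of the path and N6-C2 at 1.37 Å.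

Lengths are one measure, and electrons are another. By bond order is meant the Wiberg bond order in the IAO basis, by charge the IAO charge, at B3LYP-D3(BJ)/def2-SVP. Has charge moved from one partner to the other? The transition state carries a net charge of 0.02 e on partner A at the transition state and a net charge of -0.02 e on partner B at the transition state.

How far have the bonds come? The new contacts show a bond order of 0.29 for N7-C8 at the transition state and a bond order of 0.27 for N6-C2. In the azide chain and the alkyne, the same structure has a bond order of 1.46 for N7-N1, a bond order of 2.14 for N1-N6 and a bond order of 2.48 for C8-C2. N7-C8 has made 23% of its change in bond order, and N6-C2 has made 20% of its change in bond order. The two forming bonds have made 22% of their change in bond order on average. At the transition state, N7-C8 and N6-C2 are about equally far along. Along the path the bonds change in one stage. On the position of the saddle point along the path, the blind forecast that the transition state would be central does not hold: the transition state is early.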